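`COC[C@@H]1C[C@:4]2(C)[N:2]=[N:1][C@H:9]1[N:7]=[N:8]2`

Two bonds have to break here, C4-N8 and N7-C9, and no bond between atoms that were apart has to be made. What gets made is bond order. In the drawn reactant, `COC[C@@H]1C[C@:4]2(C)[N:2]=[N:1][C@H:9]1[N:7]=[N:8]2`, C4 and C9 are joined by three bridges of two atoms each: N1 and N2 in one, N7 and N8 in another, two carbons in the third. The bridge of N7 and N8 leaves as `[N:7]#[N:8]`, and N8-N7 rises to a triple bond. What stays behind is the six-membered ring of `COC[C@H]1[CH:9]=[N:1][N:2]=[C:4](C)C1`. In that ring, C4-N2 rises to a double bond, C9-N1 rises to a double bond, and N1-N2 drops to a single bond. The methyl group stays on C4, and the methoxymethyl group stays on the ring carbon next to C9.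

The saddle point of this step and the minima on both sides were optimised at B3LYP-D3(BJ)/def2-SVP, in the gas phase. Every other level named below is a single point on those geometries. Anyone reading a paper meets a barrier at one level. How high is this one, and how far does the number differ when the level changes and the structures stay as they are? Barriers are counted from the reactant at its lowest located minimum; unless something else is named they are given in electronic energy, in the gas phase, at B3LYP-D3(BJ)/def2-SVP.

Start with the two levels that differ from the geometry's own level in basis set alone. For the first of them, in electronic energy in the gas phase, the change from B3LYP-D3(BJ)/def2-SVP to B3LYP-D3(BJ)/6-31G(d)//B3LYP-D3(BJ)/def2-SVP moves the barrier, counted from the reactant at its lowest located minimum, by 0.3 kcal/mol, which counts as about the same. For the second, in electronic energy in the gas phase, the change from B3LYP-D3(BJ)/def2-SVP to B3LYP-D3(BJ)/def2-TZVP//B3LYP-D3(BJ)/def2-SVP lowers the barrier, counted from the reactant at its lowest located minimum, by 1.2 kcal/mol. The last level differs in functional as well as in basis set, and there in electronic energy in the gas phase, the change from B3LYP-D3(BJ)/def2-SVP to M06-2X/6-311+G(d,p)//B3LYP-D3(BJ)/def2-SVP raises the barrier, counted from the reactant at its lowest located minimum, by 2.0 kcal/mol.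

Now the barriers themselves, in the same order of levels. With the saddle point and the minima on both sides kept as optimised at B3LYP-D3(BJ)/def2-SVP, the barrier in electronic energy above the reactant at its lowest located minimum in the gas phase comes to 10.8 kcal/mol at B3LYP-D3(BJ)/def2-SVP, 10.6 kcal/mol at B3LYP-D3(BJ)/6-31G(d), 9.6 kcal/mol at B3LYP-D3(BJ)/def2-TZVP and 12.9 kcal/mol at M06-2X/6-311+G(d,p).

Beyond the saddle point lie the two separate products, the ring and the small molecule that has left. What energy stands between them and the reactant at each level? The calculation gives a reaction energy of -32.2 kcal/mol in electronic energy between the separate, relaxed molecules of the two sides at B3LYP-D3(BJ)/def2-SVP in the gas phase. Next in the same order comes a reaction energy of -30.4 kcal/mol in electronic energy between the separate, relaxed molecules of the two sides at B3LYP-D3(BJ)/6-31G(d)//B3LYP-D3(BJ)/def2-SVP in the gas phase. The third figure is a reaction energy of -37.4 kcal/mol in electronic energy between the separate, relaxed molecules of the two sides at B3LYP-D3(BJ)/def2-TZVP//B3LYP-D3(BJ)/def2-SVP in the gas phase. The last one is a reaction energy of -35.8 kcal/mol in electronic energy between the separate, relaxed molecules of the two sides at M06-2X/6-311+G(d,p)//B3LYP-D3(BJ)/def2-SVP in the gas phase.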